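On seeing `C([NH:4][CH:3]C(C)C)(=O)/C=C/c1ccncc1-c1ccc2ccccc2c1.[CH2:7]=[CH:1]C#N>>c1cc(/C=C/C(=O)[NH:4][C@@H:3]([CH2:7][CH:1]C#N)C(C)C)c(-c2cc3c(cccc3)cc2)cn1`, the forecaster thought of a good polar match between the two partners. The change drawn is an addition of a carbon radical to an alkene bearing an acceptor group. In the drawing, C3 carries the isopropyl group and is bonded to the amide nitrogen N4. C7 is the unsubstituted methylene end of the acrylonitrile, and its neighbour C1 bears the cyano group. One bond forms, C3-C7, and in the product the unpaired electron sits on C1.

The forecaster reasoned that the lone pair on N4 would keep the radical at C3 nucleophilic despite the pull of the amide carbonyl. The cyano group should lower the acceptor orbital of the alkene, and attack at C7 should give a stabilised radical at C1. The step should therefore be clearly exothermic, and that should point to an early transition state. Two kinds of cost were expected against this. The forecaster argued that the radical at C3 would have to pyramidalise and give up some delocalisation into the nitrogen. The isopropyl group was thought to raise the barrier slightly. The forecaster assumed that soft modes between the partners would stiffen at the transition state. The acrylonitrile might also lose favourable contacts with the aromatic rings as it moved into position. Both effects should add to the barrier in free energy. An early transition state should keep the forming C3-C7 bond long, and the isopropyl group should support that too.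

On to the calculation. Behind coordinates and energies stands OrbMol v2 (a neural network potential). For everything below, barriers count from the two partners' complex, in gas-phase free energy (Grimme's treatment of low modes, 298 K, 1 atm).

The addition faces a 6.9 kcal/mol barrier. The blind guess of 8.0 kcal/mol for the barrier lay 1.1 kcal/mol too high. For the step as a whole, the computation yields a -16.9 kcal/mol reaction energy, from one end of the path to the other. The start is one located arrangement of the partners, in one conformer, which need not be the lowest.

Next, the geometry at the reacting atoms. The acrylonitrile's alkene bond shows C7-C1 of length 1.33 Å at the path's reactant end, a C7-C1 distance of 1.36 Å at the saddle point and a C7-C1 distance of 1.49 Å at the path's product end. On the substrate side, the bond to the amide nitrogen shows a C3-N4 distance of 1.37 Å at the reactant end, a C3-N4 distance of 1.37 Å at the saddle point and a C3-N4 distance of 1.45 Å in the path's last minimum.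

Now the bond that forms. The optimised structures have C3-C7 of length 1.54 Å at the path's end and a C3-C7 distance of 2.26 Å in the transition structure. The guess of 2.35 Å for C3-C7 ended up 0.09 Å too long. The potential mimics ωB97M-V/def2-TZVPD.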